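What could the forecaster see? It could see the drawn structures and the bonds that change. It could see no number from the calculation. I start where it started, with the step as drawn: `n1c(NS(=O)(c2ccc(N)cc2)=O)s[c:9]([n:2]1)[CH2:1].N#C[CH:8]=[CH2:7]>>c1c(ccc(c1)S(Nc1n[n:2][c:9]([CH2:1][CH2:7][CH:8]C#N)s1)(=O)=O)N`.

The drawing shows an addition of a carbon radical to an alkene that bears an acceptor group.

I read the atoms. C1 is the methylene carbon on ring atom C9. C7 is the terminal carbon of the acrylonitrile, and C8 carries the cyano group. C1-C7 forms. C7-C8 becomes single. As drawn, the radical carbon is C1 on the left and C8 on the right.

Now the forecast. The forecaster reasoned that C1 was a benzyl-like radical with its spin spread onto the ring. It reasoned that attack at C7 would leave the spin on C8, where the cyano group should stabilize it. That should make the step clearly exothermic. The forecaster argued that the starting radical would give up its delocalization on addition. That should keep the driving force moderate and the barrier well above that of a simple alkyl radical. The forecaster judged that the electron-poor ring would make C1 less nucleophilic than an ordinary benzyl radical, so polar assistance should be weak. It reasoned that the partners would have to give up some of their contacts, which should add to the barrier. It reasoned that soft modes would stiffen and add some entropy penalty. The forecaster guessed a free energy barrier from these arguments. It expected an early to intermediate transition state for a moderately exothermic addition, and it guessed a length for the forming C1-C7 bond from that.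

Now the calculation.

A neural network potential named OrbMol v2 produced the geometries and energies. Barriers start from the complex of both partners, in gas-phase free energy (298 K, 1 atm, low modes treated after Grimme).

I take the energies now. What does the step release overall? Computed, the step has a reaction energy that comes to -13.8 kcal/mol between the two end minima.

How high is the climb? The calculation returns a barrier of 13.9 kcal/mol. The blind forecast of 13.0 kcal/mol for the barrier lay 0.9 kcal/mol too low. The start is one located arrangement of the partners, in one conformer, which need not be the lowest.

Now the geometry, bond by bond. I begin with the alkene carbons. Here the computation finds C7-C8 of length 1.33 Å at the path's start, a C7-C8 distance of 1.36 Å in the transition state and a C7-C8 distance of 1.49 Å at the path's end.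

I move to the link between the ring and the methylene carbon. The optimised structures show C9-C1 of length 1.38 Å at the reactant end, a C9-C1 distance of 1.42 Å at the transition state and a C9-C1 distance of 1.50 Å in the path's last minimum.

Then the ring bond at C9. Its values are an N2-C9 distance of 1.34 Å at the reactant end, an N2-C9 distance of 1.31 Å at the saddle point and an N2-C9 distance of 1.29 Å at the path's end.

One bond remains, the new one. The optimised structures give a C1-C7 separation of 1.53 Å at the product end and a C1-C7 distance of 2.19 Å at the transition state. The guess of 2.27 Å for C1-C7 turned out 0.08 Å too long. The potential approximates ωB97M-V/def2-TZVPD.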